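A: `[O:1]=[C:6]([N:5]1[CH2:2]c2c(CC[CH2:4]1)cc(N1C[C@H](CNC(=O)C)OC1=O)cc2)[CH3:3]`

B: Take the tail first: an acetylamino group sits on a methylene, and that methylene hangs from the stereocentre of a cyclic carbamate.

A: Follow the ring round from there. A ring methylene leads to the carbamate nitrogen, and that nitrogen carries a benzene ring. OrbMol v2 (a neural network potential) provided the geometries and energies.

B: Fused to the benzene is a saturated ring that holds N5. On one side, C2 is a benzylic methylene joining N5 directly to the benzene. On the other, C4 reaches the benzene through a pair of further methylenes.

A: That leaves the third bond of N5, which goes to C6. That carbon bears O1 and the methyl carbon C3, and together they make the acetyl group. What happens here is a rotation around the bond from carbon to nitrogen of a tertiary amide.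

B: The acetyl group is the turning unit, then, with C4 and C2 flanking it on N5. C3 and O1 swap their places over the ring carbons.

A: The drawing leaves several things open. Which neighbour of N5 lies on the side of O1, and does that change?

B: The side of O1 is held by C4 at the start and by C2 at the end. The torsion O1-C6-N5-C4 moves from about -5° through 70° at the saddle to about 170°. At the saddle point the torsion O1-C6-N5-C2 comes to -65°; it is about -165° at the start and about 5° at the end.

A: Where do those groups stand halfway round?

B: At the saddle point both groups on N5 lean toward O1, one on each face of the carbonyl plane.

A: Does the turning bond stretch on the way, and what do its neighbours in the acetyl group do?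

B: At the saddle point C6-N5 reads 1.44 Å; it is 1.37 Å at the start and 1.37 Å at the end. At the start C6-O1 is 1.22 Å, at the transition state 1.20 Å, at the end 1.22 Å. C6-C3 stands at 1.50 Å in the transition structure, against 1.51 Å at the start and 1.51 Å at the end.

A: And does N5 stay level with its three neighbours, or does it fold?

B: At the transition state the sum of the three bond angles at N5 comes to about 345°; it is 358° at the start and 358° at the end.

A: Now the energies. What stands behind them?

B: The potential approximates ωB97M-V/def2-TZVPD.

A: How tall is the climb, and does the end sit above the start?

B: Counting starts at the starting form, in gas-phase electronic energy. The turn costs an 18.7 kcal/mol barrier. The path was followed from one starting conformer. The end minus the start comes to 0.3 kcal/mol, and the two count as level.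

A: Is this the only route round?

B: Just one of the two paths over the top was calculated.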